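Question: how high is the barrier of the cycloaddition `F/[CH:7]=[CH:8]/[CH:3]=[CH2:6].CN(C)C(=O)[CH:1]=[CH2:9]>>CN(C)C(=O)[C@@H:1]1[C@@H:7](F)[CH:8]=[CH:3][CH2:6][CH2:9]1`, and what does that word mean once the level of theory is changed?

Start from the drawn structures. The diene `[CH2:6]=[CH:3]/[CH:8]=[CH:7]/F` carries fluorine on its terminal carbon C7, and its other terminus C6 is an unsubstituted methylene end. In the alkene partner `[CH2:9]=[CH:1]C(=O)N(C)C`, the dimethylamide group sits on C1, and C9 is a methylene end. C6-C9 forms and C7-C1 forms, which closes a cyclohexene with fluorine and the amide on neighbouring ring carbons. C3-C8 rises to a double bond. C6-C3, C8-C7 and C9-C1 each drop to a single bond. At the transition state the reacting atoms form a ring of six atoms, in the exo arrangement, with the amide carbonyl group s-cis to the reacting C9-C1 double bond.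

The forecaster reasoned that a tertiary amide pulls electrons from its alkene more weakly than an ester or an aldehyde would. It reasoned that fluorine on the diene terminus would do next to nothing to ease the climb, and that it could add some electrostatic cost where C7 meets C1. From this the forecaster expected a fairly demanding climb. For the reaction energy, the forecaster argued that trading two pi bonds for two sigma bonds should release a great deal of energy.

A convention comes before any energy: energies are given in electronic energy at ωB97M-V/def2-TZVP//B3LYP-D3(BJ)/def2-SVP in the gas phase, unless something else is named, and a barrier is counted from the separated molecules. The saddle point then stands at a 14.7 kcal/mol barrier in electronic energy above the separated molecules at ωB97M-V/def2-TZVP//B3LYP-D3(BJ)/def2-SVP in the gas phase. On that height, the blind forecast of 22.0 kcal/mol for the barrier in electronic energy above the separated molecules at ωB97M-V/def2-TZVP//B3LYP-D3(BJ)/def2-SVP in the gas phase was 7.3 kcal/mol too high. The product side is given by a -49.8 kcal/mol reaction energy in electronic energy between the separate, relaxed molecules of the two sides at ωB97M-V/def2-TZVP//B3LYP-D3(BJ)/def2-SVP in the gas phase. The blind forecast of -39.0 kcal/mol for the reaction energy in electronic energy between the separate, relaxed molecules of the two sides at ωB97M-V/def2-TZVP//B3LYP-D3(BJ)/def2-SVP in the gas phase was 10.8 kcal/mol too high.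

Now keep the structures and vary only the level: on the geometries optimised at B3LYP-D3(BJ)/def2-SVP, the saddle point's and those of the minima on both sides, the barrier in electronic energy above the separated molecules in the gas phase comes to 7.5 kcal/mol at B3LYP-D3(BJ)/def2-SVP, 16.6 kcal/mol at B3LYP/6-31G(d), 12.2 kcal/mol at B3LYP-D3(BJ)/def2-TZVP, 9.5 kcal/mol at M06-2X/6-31G(d) and 14.7 kcal/mol at ωB97M-V/def2-TZVP. Counted against the level of the geometries, in electronic energy in the gas phase, the change from B3LYP-D3(BJ)/def2-SVP to M06-2X/6-31G(d)//B3LYP-D3(BJ)/def2-SVP raises the barrier, counted from the separated molecules, by 2.0 kcal/mol. With the other basis set, in electronic energy in the gas phase, the change from B3LYP-D3(BJ)/def2-SVP to B3LYP-D3(BJ)/def2-TZVP//B3LYP-D3(BJ)/def2-SVP raises the barrier, counted from the separated molecules, by 4.7 kcal/mol. Finally, in electronic energy in the gas phase, the change from B3LYP-D3(BJ)/def2-SVP to B3LYP/6-31G(d)//B3LYP-D3(BJ)/def2-SVP raises the barrier, counted from the separated molecules, by 9.1 kcal/mol.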